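The groups on and next to the reacting atoms can be read off the step as drawn: `CO[c:5]1[cH:9][cH:8]oc(=O)[cH:6]1.C[C:1]#[C:7]C=O>>CO[C:5]1=[CH:9][C@H:8]2OC(=O)[C@@H:6]1[C:1](C)=[C:7]2C=O`. As drawn, from left to right, this step is a Diels-Alder reaction of a 2-pyrone with an alkyne. The left side holds two molecules. In the pyrone `CO[c:5]1[cH:9][cH:8]oc(=O)[cH:6]1`, C8 carries a hydrogen and is bonded to the ring oxygen, while C6 carries a hydrogen and is bonded to the carbonyl carbon of the ring. A methoxy group sits on C5, the ring atom next to C6. In the alkyne `C[C:1]#[C:7]C=O`, C1 bears a methyl group and C7 bears a formyl group, and these two carbons share the triple bond. The right side holds one molecule, `CO[C:5]1=[CH:9][C@H:8]2OC(=O)[C@@H:6]1[C:1](C)=[C:7]2C=O`. Two bonds form: C6-C1 joins the methyl-bearing alkyne carbon to the ring carbon beside the carbonyl, and C8-C7 joins the formyl-bearing alkyne carbon to the ring carbon beside the ring oxygen. No connection between two atoms is gone on this side; among the existing bonds, the drawn multiplicity is what changes. Read with localised double bonds, the pyrone has C6-C5 and C9-C8 as double bonds: each drops to a single bond, and C5-C9 rises to a double bond. C1-C7, a triple bond on the left, is a double bond on the right. C6 and C8 are each drawn with a defined configuration, and three bridges of two atoms each join them: C5 and C9, C1 and C7, and the ring oxygen with the carbonyl carbon. Throughout this class two molecules become one; a single level serves throughout, B3LYP-D3(BJ)/def2-SVP in the gas phase, for geometries and harmonic frequencies too; for both reaction energies the reactant side's energy is taken off the product side's: a difference between the separate, relaxed molecules of the two sides. This step has an electronic reaction energy of -39.2 kcal/mol; with zero-point energy it stands at -34.8 kcal/mol: a correction of +4.4 kcal/mol. Every vibration keeps some energy even at absolute zero, its zero-point energy; two molecules end as one, so free motion has turned into further vibrations, and the product side holds more zero-point energy. Leaving the class aside and counting all 22,029 computed steps in which two molecules become one, none larger than 28 non-hydrogen atoms, the corrections centre on a median of +4.5 kcal/mol, with four in five between +3.4 kcal/mol and +5.6 kcal/mol; so a step of no known class is estimated by its electronic reaction energy plus 4.5 kcal/mol, with 1.1 kcal/mol as the margin. That margin comes from the classes counted, most of them cycloadditions, and holds less often outside them. Among 389 counted steps of this class the median correction is +4.1 kcal/mol; +3.7 kcal/mol to +4.6 kcal/mol holds four in five; the step told here stands inside that range. To estimate the reaction energy with zero-point energy of a further step of this class, add 4.1 kcal/mol to its electronic reaction energy and allow 0.5 kcal/mol (how far that range reaches from its median); what the margin covers is the correction's spread, not the error of a reaction energy. For this step the coarser estimate is -34.7 kcal/mol, the computed value -34.8 kcal/mol: 0.1 kcal/mol away, inside the coarser rule's margin of 1.1 kcal/mol. The class's rule on this step: -39.2 kcal/mol plus 4.1 kcal/mol gives -35.1 kcal/mol, 0.3 kcal/mol from the computed -34.8 kcal/mol, inside the class's margin of 0.5 kcal/mol; here the coarser rule comes nearer.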